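The 3-fluorophenyl member is drawn as `C/[N:5]=[CH:6]/[CH:7]=[C:1](/c1cccc(F)c1)[O:2][C:9](C)=O>>C[N:5](/[CH:6]=[CH:7]\[C:1](c1cccc(F)c1)=[O:2])[C:9](C)=O`, and the tert-butyl member as `CC(C)(C)/[C:1](=[CH:7]/[CH:6]=[N:5]/C)[O:2][C:9](C)=O>>CC(C)(C)[C:1](/[CH:7]=[CH:6]\[N:5](C)[C:9](C)=O)=[O:2]`.

Taken from left to right as drawn, the one reaction is a 1,5-shift of an acyl group from oxygen to nitrogen and so is the other.

Both reactions share one frame: a chain of N5, C6, C7 and C1, a methyl group on N5, and an acetyl group with C9 as its carbonyl carbon. The left-hand side of each reaction is an open-chain imine in which C1 carries O2 and O2 carries the acetyl group. The right-hand side of each reaction is an open-chain ketone with O2 as the carbonyl oxygen on C1, and the acetyl group stands on N5 as an amide. The new bond on the right-hand side is N5-C9, which forms, while O2-C9 breaks. N5-C6 drops to a single bond, and C7-C1 drops to a single bond. C6-C7 rises to a double bond, and C1-O2 rises to a double bond.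

The one group that is changed stands on C1, an atom whose bonds change, on the left-hand and on the right-hand side alike. In the 3-fluorophenyl member, C1 is bonded to a carbon of a benzene ring. In the tert-butyl member, C1 is bonded to a quaternary carbon that bears three methyl groups. The fluorine of the 3-fluorophenyl member lies further off, at the meta position of the ring.

Right-hand side less left-hand side, taken between the reactant and the product, each at its lowest located minimum: that is either member's reaction energy; a difference of 1.0 kcal/mol or less is too close to call; above that, the lower reaction energy is the more negative or less positive one; the reaction energies compared come from the single level B3LYP-D3(BJ)/def2-SVP, for the gas phase; the four numbers rest on the structures optimised at B3LYP-D3(BJ)/def2-SVP, on which the harmonic frequencies are computed at the same level; free energy is meant at 298.15 K, with each molecule as an ideal gas at 1 atm. In electronic energy, -12.4 kcal/mol is computed as the reaction energy of the 3-fluorophenyl member, -11.6 kcal/mol as that of the tert-butyl member, 0.8 kcal/mol from each other: no lower member is named. Taken in free energy, the reaction energy is -10.0 kcal/mol in the 3-fluorophenyl member's case and -11.1 kcal/mol in the tert-butyl member's; the tert-butyl member's reaction energy is the lower of the two, by 1.1 kcal/mol. The tert-butyl member's reaction energy less the 3-fluorophenyl member's equals the energy of an exchange on paper, in which the tert-butyl member's reaction runs forwards and the 3-fluorophenyl member's backwards. Between electronic energy and free energy the shifts in reaction energy are +2.4 kcal/mol for the 3-fluorophenyl member, +0.5 kcal/mol for the tert-butyl member; that takes the difference from +0.8 kcal/mol to -1.1 kcal/mol: a change of 1.9 kcal/mol. From 147 reactions of this class 168 pairs were formed and counted: this change of the kind of energy shifts a reaction energy by 1.5 kcal/mol and the difference within a pair by 0.6 kcal/mol, median sizes; in eight pairs out of ten the difference changes by at most 1.1 kcal/mol; for the 107 pairs that can be ranked in electronic energy, the ranking in free energy is the same in 98, reversed in none and too close to call in 9; this pair was itself counted. Looking ahead to the next pair of this class, the difference in electronic energy is kept as the estimate in free energy, with 1.1 kcal/mol either way covering eight cases out of ten; the lower member stays the lower in 98 of 107 pairs that can be ranked; one reaction energy alone shifts by 1.5 kcal/mol in the median, at least double the 0.6 kcal/mol of a difference; the counts compare one setting with the other and give no verdict on the harmonic treatment. The rule, applied to this pair, misses by 1.9 kcal/mol, outside the 1.1 kcal/mol allowed; in electronic energy no lower member can be named, while in free energy the tert-butyl member lies lower.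

How often such an estimate holds was counted on some computed cases of the class; for further cases it may hold less often.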